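At the reactant end of the path stands `N[C:9]1=[N:4][C:8](N)=[CH:7][CH2:6]1`, a ring of five atoms: C9, N4, C8, C7 and C6. C9 and C8 each carry an amino group outside the ring. As drawn, C9 is double-bonded to N4, C8 is double-bonded to C7, and C6 is a methylene carbon held by single bonds between C7 and C9.

The product is the open chain `N/[C:8](=[N:4]/[C-:9]=[NH2+])[CH:7]=[CH2:6]`. Reading one drawing against the other, the ring bond C6-C9 breaks. Along the remaining chain, C6-C7 rises to a double bond, C8-C7 drops to a single bond, C8-N4 rises to a double bond, and N4-C9 drops to a single bond. C9 is left with a formal negative charge, and the amino nitrogen attached to it is drawn with a formal positive charge and a double bond to C9. The whole event is `N[C:9]1=[N:4][C:8](N)=[CH:7][CH2:6]1>>N/[C:8](=[N:4]/[C-:9]=[NH2+])[CH:7]=[CH2:6]`, and the reacting atoms are the five ring atoms themselves.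

Three things are open. Do the bond changes run as one event or in parts? Where on the path does the energy reach its top, and how high is that top? What remains of C6-C9 when the bonds have finished changing?

Two conventions are needed for the answers. For the bonds, by bond order is meant the Wiberg bond order in the IAO basis, by charge the IAO charge. For the energies, unless something else is named, an energy here is an electronic energy at B3LYP-D3(BJ)/def2-SVP in the gas phase, and a barrier is counted from the minimum at the reactant end of the path.

The question of parts is taken up now. The calculation finds that along the path the bonds change in one stage.

With a single ring bond being cut, C6-C9 is the bond to watch on the way. How long is it at the top of the path, and how much bond order does it still hold there? According to the calculation, 66% into the stretch of the path in which the bonds change, the electronic energy at B3LYP-D3(BJ)/def2-SVP in the gas phase stands at 45.8 kcal/mol above the minimum at the reactant end of the path; C6-C9 is 2.36 Å long (bond order 0.31). This point is the saddle point itself: the transition state lies at 66% of the stretch of the path in which the bonds change. As for its character, judged by how far the bond changes have come, the transition state is late.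

How high is the climb, then? The calculation gives a barrier of 45.8 kcal/mol in electronic energy above the minimum at the reactant end of the path at B3LYP-D3(BJ)/def2-SVP in the gas phase. A second level of theory, applied to the same geometries, gives a barrier of 50.5 kcal/mol in electronic energy above the minimum at the reactant end of the path at ωB97M-V/def2-TZVP//B3LYP-D3(BJ)/def2-SVP in the gas phase.

What remains is the far side of the top. There the things to look at are the distance between C6 and C9, the bond order left between them, and the energy at which the open chain arrives. The calculation finds that 100% into the stretch of the path in which the bonds change, the electronic energy at B3LYP-D3(BJ)/def2-SVP in the gas phase stands at 42.6 kcal/mol above the minimum at the reactant end of the path; C6-C9 is 2.73 Å long (bond order 0.11).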